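The bond to be made in `CC(=O)c1ccc([C:9]#[N+:2][CH-:7][C:4](C2CC2)=[O:5])cc1>>CC(=O)c1ccc(-[c:9]2[n:2][cH:7][c:4](C3CC3)[o:5]2)cc1` is C9-O5, and every pair of atoms bonded on the left is still bonded on the right. The step drawn here, read from left to right, is a ring closure of a C-acyl nitrile ylide to an oxazole. The two sides are isomers: the same atoms stand on each, and the change lies in how the bonds between them are distributed. The left-hand molecule holds C9, N2, C7, C4 and O5 in an open chain, joined in that order. C9 is triple-bonded to N2, and N2 bears a formal positive charge. C7 bears a formal negative charge and one hydrogen. C4 is a ketone carbon, double-bonded to O5, and its other substituent beyond the chain is a cyclopropyl group. C9 carries a phenyl ring, and an acetyl group stands para to C9 on that ring. The right-hand molecule is an oxazole, a neutral five-membered ring that holds one nitrogen and one oxygen. The new bond C9-O5 closes that ring by joining the two ends of the chain, and O5, the ketone oxygen on the left, becomes the ring oxygen. With the formal charges gone from N2 and C7, the ring can be written with two double bonds. The carbon-nitrogen triple bond of the left side has no counterpart on the right. C4-O5 drops to a single bond. C7-C4 rises to a double bond. Each reaction energy is the difference between the reactant and the product, each at its lowest located minimum: what the product side has, less what the reactant side has; throughout this class one molecule becomes another; the level is B3LYP-D3(BJ)/def2-SVP in the gas phase, for geometries and harmonic frequencies too; for the free energies every species is an ideal gas at 1 atm and 298.15 K; the entropy term is minus the temperature times the change of entropy, product side less reactant side, a plus sign for entropy lost. This step's reaction energy: -38.2 kcal/mol in electronic energy, -33.9 kcal/mol in free energy; the correction is +4.3 kcal/mol. Of this correction +1.3 kcal/mol is zero-point energy and thermal enthalpy and +3.0 kcal/mol the entropy term. Whatever the class, over 17,607 computed steps in which one molecule becomes another, the largest with 26 non-hydrogen atoms, +0.1 kcal/mol is the median correction, and from -1.6 kcal/mol to +3.1 kcal/mol lie four in five; without a class to go by, the rule by the count of molecules gives the estimate: the electronic reaction energy itself, with a margin of 3.0 kcal/mol. The 54 steps counted for this class have their median correction at +4.0 kcal/mol, and four in five of the corrections lie between +2.9 kcal/mol and +4.7 kcal/mol; this step lies inside that range. The reaction energy in free energy of a further step of this class is estimated as its electronic reaction energy plus 4.0 kcal/mol, the margin being 1.1 kcal/mol, that range's farthest reach from its median, which covers at least four in five of the counted steps; a margin here is on the correction alone, not on the reaction energy's own accuracy. Here the rule by the count of molecules leaves -38.2 kcal/mol as it stands, and the calculation gives -33.9 kcal/mol: a gap of 4.3 kcal/mol, outside that rule's margin of 3.0 kcal/mol. By the class's rule the estimate is -38.2 kcal/mol plus 4.0 kcal/mol, or -34.2 kcal/mol: a gap of 0.3 kcal/mol to the computed -33.9 kcal/mol, inside that rule's margin of 1.1 kcal/mol; here the class's rule comes nearer. For steps of this kind the more reliable ωB97M-V/def2-TZVP puts the electronic reaction energy about 8 kcal/mol lower than B3LYP-D3(BJ)/def2-SVP does, which would make it about -46 kcal/mol for this step.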